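Start with the groups at the reacting atoms, in the reaction as drawn: `C/[CH:8]=[CH:5]/[CH2:6][SiH2:9]c1ccc(C#N)cc1>>C[C@@H:8]([CH:5]=[CH2:6])[SiH2:9]c1ccc(C#N)cc1`. The step drawn here, read from left to right, is a 1,3-silyl shift of an allylsilane. What do you see on the left? A silane: Si9 carries two hydrogens, a benzene ring with a cyano group para to silicon, and the methylene carbon C6. Beside C6 stands C5, joined by a double bond to C8, and C8 bears a methyl group. That double bond is drawn trans, with the methyl group and C6 on opposite sides of it. And on the right? The product is an isomer of that silane, and here silicon sits on C8. C8 now has four different partners: Si9, the methyl group, one hydrogen and C5. It is a stereocentre, and the drawing gives it one defined configuration. C6 has become the methylene end of a vinyl group, with no silicon on it. Which bonds differ between the two sides? Si9-C8 is a new bond, and Si9-C6 is lost. In the carbon chain, C5-C8 drops to a single bond, and C6-C5 rises to a double bond. By reaction energy is meant the difference between the reactant and the product, each at its lowest located minimum; one set of geometries, optimised at B3LYP-D3(BJ)/def2-SVP, serves both levels; the energies are electronic, in the gas phase. For this step the calculation gives a reaction energy of 4.8 kcal/mol at B3LYP/def2-SVP and of 4.0 kcal/mol at B3LYP-D3(BJ)/def2-SVP; that is a shift of -0.8 kcal/mol. Within the class, over 227 counted steps, the median shift is -2.0 kcal/mol and eight of ten fall between -2.8 kcal/mol and -0.7 kcal/mol; among those counted, this step lies inside that span. For a further step of this class, the estimate of the reaction energy at B3LYP-D3(BJ)/def2-SVP is the value at B3LYP/def2-SVP less 2.0 kcal/mol; the margin is 1.3 kcal/mol (how far the span above reaches from its median); what the margin covers is the shift's spread among the counted steps, not the error of either level. For this step the rule yields 4.8 kcal/mol less 2.0 kcal/mol, that is 2.8 kcal/mol; the value computed at B3LYP-D3(BJ)/def2-SVP is 4.0 kcal/mol, a gap of 1.2 kcal/mol, inside the margin.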